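A: Start with what hangs on the ring of `Fc1ccccc1[C:7]1=[C:4](Cl)[C:8](=[O:2])[C:1](=[O:3])[O:6]1`. The reactant holds one five-membered ring with one oxygen in it. C7 carries a phenyl ring with a fluorine beside the point of attachment. C4, next to it, carries chlorine. C8 and C1 are two neighbouring carbonyl carbons, with O2 on C8 and O3 on C1. O6 closes the ring by joining C1 to C7.

B: And the step as a whole?

A: Drawn with its labels, it is `Fc1ccccc1[C:7]1=[C:4](Cl)[C:8](=[O:2])[C:1](=[O:3])[O:6]1>>[O+:3]#[C-:1].Fc1ccccc1[C:7](=[O:6])[C:4](Cl)=[C:8]=[O:2]`. The step drawn here, read from left to right, is a loss of carbon monoxide from a furan-2,3-dione to an alpha-oxoketene.

B: Read the bonds off for me. What has to go?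

A: Two bonds break, O6-C1 and C1-C8, and C1 leaves with O3 as carbon monoxide, with C1-O3 rising to a triple bond. In the other fragment, O6-C7 rises to a double bond, C8-C4 rises to a double bond, and C4-C7 drops to a single bond. C7 keeps its aryl ring, C4 keeps its chlorine and C8 keeps O2. C8 ends as the ketene carbon, and C7 ends as a ketone carbon carrying O6.

B: So two bonds at C1 are lost. What would one expect from the structures alone?

A: The forecaster reasoned that C1-C8 was the weaker bond, since it linked two electron-poor carbons. Its cleavage should also let O6 stabilize the fragment at C1 by lone-pair donation. Breaking O6-C1 first would leave an acylium-like carbon next to a ketone, and the forecaster judged that much less favorable.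

B: How would that sequence look along the path?

A: The forecaster expected C1-C8 to stretch well ahead of O6-C1. The carbon-oxygen bond should give way only at a late stage, and the departing carbon would by then be a bound carbon monoxide ligand. The transition state would sit behind the carbon-carbon stretching, and that would make it late. The forecaster pictured two stages: loss of C1-C8 would come first, then rupture of O6-C1 would follow.

B: And the height?

A: The forecaster reasoned that the push from the ring oxygen would lower the barrier somewhat. The aryl and chloro groups should do the same by conjugation.

B: Then to the calculation. What are the terms?

A: What follows is electronic energy at B3LYP-D3(BJ)/def2-SVP in the gas phase wherever nothing else is named, with each barrier counted from the minimum at the reactant end of the path. By bond order is meant the Wiberg bond order in the IAO basis.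

B: What is there to watch on the way up?

A: The two bonds at C1, with their lengths and bond orders. At 25% of the stretch of the path in which the bonds change the electronic energy at B3LYP-D3(BJ)/def2-SVP in the gas phase is 24.4 kcal/mol above the minimum at the reactant end of the path, with O6-C1 at 1.85 Å (bond order 0.48), C1-C8 at 1.76 Å (0.69).

B: Where does the transition state lie?

A: The transition state comes at 53% of the stretch of the path in which the bonds change. The blind forecast that the transition state would be late holds: judged by how far the bond changes have come, the transition state is late.

B: How high is the saddle point?

A: The climb comes out as a 32.6 kcal/mol barrier in electronic energy above the minimum at the reactant end of the path at B3LYP-D3(BJ)/def2-SVP in the gas phase. Beside it stands a 31.2 kcal/mol barrier in electronic energy above the minimum at the reactant end of the path at ωB97M-V/def2-TZVP//B3LYP-D3(BJ)/def2-SVP in the gas phase. The blind forecast of 30.0 kcal/mol for the barrier in electronic energy above the minimum at the reactant end of the path at B3LYP-D3(BJ)/def2-SVP in the gas phase was 2.6 kcal/mol too low.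

B: Do the two bonds change together or one after the other?

A: Compare the two bonds in turn. O6-C1 is half changed at 24% of the stretch of the path in which the bonds change, and C1-C8 is half changed at 44% of that stretch. At the transition state, C1-C8 is less advanced than O6-C1. The blind forecast that C1-C8 would change before O6-C1 along the path does not hold: along the path C1-C8 lags behind O6-C1.

B: And the shape of the path as a whole?

A: The forecast that the path would run in two stages does not hold: the path has a single stage.

B: Past the saddle point, what remains of O6-C1 and C1-C8?

A: At 99% of the stretch of the path in which the bonds change the electronic energy at B3LYP-D3(BJ)/def2-SVP in the gas phase is 28.7 kcal/mol above the minimum at the reactant end of the path, with O6-C1 at 2.51 Å (bond order 0.06), C1-C8 at 2.70 Å (0.05). At 99% of that stretch the path is not yet at its end: the energy there lies 5.0 kcal/mol above the minimum at the product end of the path. The step has a reaction energy of 23.7 kcal/mol in electronic energy between the minima at the two ends of the path at B3LYP-D3(BJ)/def2-SVP in the gas phase.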